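How close can a forecast from the structures alone come to the barrier and the transition state of this step?

Start with what the forecaster could see, and what not. The forecaster saw the structures, the bonds that change, the level and the medium, and it saw no number of the calculation. The step as drawn runs `COC(=O)[C:4](C)=[N+:6]=[N-:9].CC(=O)OCC[C:3]#[CH:2]>>COC(=O)[C@:4]1(C)[N:6]=[N:9][CH:2]=[C:3]1CCOC(C)=O`. As drawn, from left to right, this step is a 1,3-dipolar cycloaddition of a diazo compound to an alkyne. Partner A is `COC(=O)[C:4](C)=[N+:6]=[N-:9]`, which bears C4, N6 and N9, and partner B is `[CH:2]#[C:3]CCOC(C)=O`, which bears C2 and C3.

Read the drawing atom by atom. C4 carries a methyl group and the ester group, and N6 stands between C4 and N9. C3 is the alkyne carbon with the two-carbon chain that ends in an acetate ester, and C2 is the terminal alkyne carbon with its hydrogen. The new bonds are C4-C3 and N9-C2, and they close a ring of five atoms. The product as drawn has a double bond between C3 and C2 and another between N6 and N9.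

From these structures the forecaster turned to the barrier. The forecaster judged the alkyne to be essentially unactivated. It reasoned that C4 would act as the nucleophilic end of the dipole and N9 as the electrophilic end. It argued that joining C4 to C3 would put the two most substituted centres together, and that the frontier orbitals would favour this pairing less for a terminal alkyne. The lost freedom of motion should add an entropic cost to the free energy. The forecaster guessed a single figure for the barrier from these arguments.

Next it turned to the geometry. The forecaster reasoned that C4-C3 would normally lead. It thought the substitution at C4 and C3 would push that distance out. It expected the two forming bonds to end up similar in length, with C4-C3 slightly the shorter. The forecaster pictured both bonds as still longer than in the product, and it expected a central transition state.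

The calculation locates a saddle point with a single imaginary frequency of 474i cm-1. Take the new bond at the diazo carbon. The optimised structure has C4-C3 measuring 2.31 Å at the transition state. The forecast of 2.30 Å for C4-C3 proved 0.01 Å too short, which counts as a hit. At the other end of the ring, the same structure has N9-C2 measuring 2.16 Å. The forecast of 2.38 Å for N9-C2 proved 0.22 Å too long. For scale, the calculation has C4-C3 measuring 1.51 Å at the product end of the path and N9-C2 measuring 1.42 Å.

Lengths are one measure of bonding, and a second one comes next: the bond orders are of Wiberg's kind, in the IAO basis, at B3LYP-D3(BJ)/def2-SVP. Measured this way, the saddle point carries a C4-C3 bond order of 0.27 at the transition state and an N9-C2 bond order of 0.33. The bonds inside the partners stand at a C4-N6 bond order of 1.23, a C3-C2 bond order of 2.51 and an N6-N9 bond order of 2.28. As for progress, C4-C3 has covered 28% of the way to its product bond order, and N9-C2 has covered 29% of the way to its product bond order. The two forming bonds have made 29% of their change in bond order on average. The blind forecast that the transition state would be central does not hold: the transition state is early. At the transition state, N9-C2 and C4-C3 are about equally far along. Along the path the bonds change in one stage, and along the path C4-C3 and N9-C2 change together.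

The orbitals of the two separated partners come next. The gap from the HOMO of partner B to the LUMO of partner A at B3LYP-D3(BJ)/def2-SVP, 5.6 eV, is smaller than the gap from the HOMO of partner A to the LUMO of partner B at B3LYP-D3(BJ)/def2-SVP, 6.7 eV.

Now the energies. From here on, energies are given in free energy (low modes after Grimme, 1 M) at ωB97M-V/def2-TZVP//B3LYP-D3(BJ)/def2-SVP in the gas phase and a barrier is counted from the separated molecules, unless something else is named. The step as a whole comes to a -32.4 kcal/mol reaction energy at ωB97M-V/def2-TZVP//B3LYP-D3(BJ)/def2-SVP in the gas phase, in free energy (low modes after Grimme, 1 M), between the separate, relaxed molecules of the two sides. The cost of reaching the saddle point starts with the reshaping of the partners. The electronic distortion energy of partner A at B3LYP-D3(BJ)/def2-SVP in the gas phase, 20.5 kcal/mol, is larger than that of partner B, 13.3 kcal/mol. The 20.5 kcal/mol of electronic energy to distort partner A, the 13.3 kcal/mol of electronic energy to distort partner B and the electronic interaction energy of -21.8 kcal/mol between them add up to the barrier of 12.0 kcal/mol in electronic energy above the separated molecules at B3LYP-D3(BJ)/def2-SVP in the gas phase. The barrier, counted from the separated molecules, rises by 1.6 kcal/mol on the way from the gas phase into the SMD (solvation model based on density) continuum model of toluene, at B3LYP-D3(BJ)/def2-SVP, in electronic energy. The barrier, counted from the separated molecules, rises by 2.2 kcal/mol on the way from the gas phase into the SMD (solvation model based on density) continuum model of acetonitrile, at B3LYP-D3(BJ)/def2-SVP, in electronic energy.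

What remains is the free-energy barrier. Keeping the structures of the saddle point and of the minima on both sides as B3LYP-D3(BJ)/def2-SVP gave them, the barrier in free energy (low modes after Grimme, 1 M) above the separated molecules in the gas phase is 26.3 kcal/mol at B3LYP-D3(BJ)/def2-SVP, 31.8 kcal/mol at M06-2X/6-311+G(d,p), 32.2 kcal/mol at ωB97X-D/6-311+G(d,p), 30.0 kcal/mol at ωB97X-D/def2-SVP and 31.8 kcal/mol at ωB97M-V/def2-TZVP. The blind forecast of 30.0 kcal/mol for the barrier in free energy (low modes after Grimme, 1 M) above the separated molecules at ωB97M-V/def2-TZVP//B3LYP-D3(BJ)/def2-SVP in the gas phase proved 1.8 kcal/mol too low, which counts as a hit.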